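How high is the barrier of the step `CO[C:8]([CH:9]=[CH2:2])=[CH2:3].c1cncc(C[CH:7]=[O:5])c1>>CO[C:8]1=[CH:9][CH2:2][O:5][C@@H:7](Cc2cccnc2)[CH2:3]1`, how long are the two new bonds at its transition state, and where on the path does that transition state lie?

The forecaster saw the structures, the bonds that change, the level and the medium, and it saw no number of the calculation. As drawn, from left to right, this step is a hetero-Diels-Alder reaction of a diene with a heterodienophile. Partner A is `[CH2:2]=[CH:9][C:8](=[CH2:3])OC`, which bears C2, C3, C8 and C9, and partner B is `[O:5]=[CH:7]Cc1cccnc1`, which bears O5 and C7. In partner A, C8 carries the methoxy group and is bonded to C3 and C9, and C9 is bonded to C2. In partner B, C7 bears O5 by a double bond and carries a methylene group linked to a pyridine ring. Two bonds form, C3-C7 and C2-O5, and the drawn product has a six-membered ring of O5, C2, C9, C8, C3 and C7. C3-C8, C9-C2 and C7-O5 drop to single bonds, and C8-C9 rises to a double bond.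

The forecaster reasoned that the methoxy group on C8 would make C3 the electron-rich end of partner A. It reasoned that C7 would be the electrophilic end of partner B. The forecaster expected C3 to attack C7 strongly and early, with O5 closing onto C2 only late. The forecaster judged that a carbonyl group with nothing to activate it should be a poor partner, and that the barrier should exceed that of a classic all-carbon case. It expected C3-C7 to be quite advanced at the transition state, and it expected C2-O5 to be long and hardly engaged. The forecaster concluded that the transition state should sit early on the path, since one bond would be far from formed and the ring would be unclosed.

The height of the barrier comes first. The level is ωB97M-V/def2-TZVP//B3LYP-D3(BJ)/def2-SVP in the gas phase, the energies are given in electronic energy and a barrier is counted from the separated molecules, unless something else is named. The transition state computed for this step is the exo one. Level after level on the same structures (the saddle point and the minima on both sides, from B3LYP-D3(BJ)/def2-SVP), the barrier in electronic energy above the separated molecules in the gas phase reads 16.1 kcal/mol at B3LYP-D3(BJ)/def2-SVP, 19.7 kcal/mol at B3LYP-D3(BJ)/def2-TZVP, 18.7 kcal/mol at M06-2X/6-31G(d), 20.1 kcal/mol at ωB97X-D/6-311+G(d,p) and 21.7 kcal/mol at ωB97M-V/def2-TZVP. The blind forecast of 26.0 kcal/mol for the barrier in electronic energy above the separated molecules at ωB97M-V/def2-TZVP//B3LYP-D3(BJ)/def2-SVP in the gas phase lies 4.3 kcal/mol over the calculated value. For the overall step the calculation gives a reaction energy of -29.7 kcal/mol at ωB97M-V/def2-TZVP//B3LYP-D3(BJ)/def2-SVP in the gas phase, in electronic energy, between the separate, relaxed molecules of the two sides.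

Next comes the split into the distortion of each partner and the interaction between them. The 23.6 kcal/mol of electronic energy to distort partner A, the 18.9 kcal/mol of electronic energy to distort partner B and the electronic interaction energy of -26.4 kcal/mol between them add up to the barrier of 16.1 kcal/mol in electronic energy above the separated molecules at B3LYP-D3(BJ)/def2-SVP in the gas phase. Between the two partners, the electronic distortion energy of partner A at B3LYP-D3(BJ)/def2-SVP in the gas phase, 23.6 kcal/mol, is larger than that of partner B, 18.9 kcal/mol. The frontier orbitals are the following matter. The computed values include the HOMO of partner A at -6.0 eV at B3LYP-D3(BJ)/def2-SVP and the LUMO of partner B at -1.0 eV at B3LYP-D3(BJ)/def2-SVP. The gap from the HOMO of partner A to the LUMO of partner B at B3LYP-D3(BJ)/def2-SVP, 5.0 eV, is smaller than the gap from the HOMO of partner B to the LUMO of partner A at B3LYP-D3(BJ)/def2-SVP, 6.2 eV.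

The second part of the question concerns the geometry of the saddle point. The bond between the two carbons ends at C3-C7 at 1.53 Å at the product end of the path, and the optimised structure has C3-C7 at 1.90 Å at the transition state. The forecast of 2.10 Å for C3-C7 is 0.20 Å longer than the calculated value. The carbon-oxygen bond ends at C2-O5 at 1.41 Å at the product end of the path, and the saddle point has C2-O5 at 2.22 Å at the transition state. The forecast of 2.60 Å for C2-O5 is 0.38 Å longer than the calculated value.

The third part needs a measure of bonding and of charge: bond orders are Wiberg bond orders in the IAO basis and charges are IAO charges, at B3LYP-D3(BJ)/def2-SVP. Along the path the bonds change in one stage. The two new bonds stand at C3-C7 with a bond order of 0.56 at the transition state and C2-O5 with a bond order of 0.25. The bonds drawn double in the reactants show C3-C8 with a bond order of 1.30, C9-C2 with a bond order of 1.60 and C7-O5 with a bond order of 1.42. The remaining bond carries C8-C9 with a bond order of 1.28. Between the molecules, partner A has given up 0.31 e of charge at the transition state, and partner B has taken up 0.31 e of charge at the transition state.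

The place of the saddle point on the path comes at the end of the answer. C3-C7 stands at 57% of its change in bond order at the transition state, and C2-O5 stands at 26% of its change in bond order. The two forming bonds have made 41% of their change in bond order on average, with a synchronicity of 0.63 at the transition state. The blind forecast that the transition state would be early does not hold: the transition state is central.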